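Which bonds have to be made and broken in `Fc1cc(F)c[n:2]c1.CC(C)[C:5](=[O:9])[O:7][OH:3]>>Fc1cc(F)c[n+:2]([O-:3])c1.CC(C)[C:5]([OH:9])=[O:7]`, and what barrier does this step have?

Two bonds have to be made, N2-O3 and H3-O9, and two have to be broken, O3-H3 and O3-O7. As drawn, from left to right, this step is an oxidation of a pyridine at nitrogen to its N-oxide by a peracid. Two molecules stand on the left. One of them, `Fc1c[n:2]cc(F)c1`, is a six-membered ring with the nitrogen N2 as its one heteroatom. N2 bears no substituent and no formal charge. Fluorine atoms sit on the two ring carbons meta to N2, and one ring carbon bearing hydrogen lies between those two. The other molecule, `CC(C)[C:5](=[O:9])[O:7][OH:3]`, carries an isopropyl group on its carbonyl carbon C5. C5 is double-bonded to O9 and single-bonded to O7, and the chain runs on from O7 to O3, which bears H3. O3 is the atom that changes partners: it comes away from O7, gives up H3 and ends bound to N2 alone. H3 goes to O9, the carbonyl oxygen of the peracid. In the same step, C5-O9 drops to a single bond and O7-C5 rises to a double bond. New in `[O-:3][n+:2]1cc(F)cc(F)c1` is the oxygen on the ring nitrogen: N2 bears a formal positive charge and O3 a formal negative charge. The other product, `CC(C)[C:5](=[O:7])[OH:9]`, is a carboxylic acid whose hydroxyl oxygen is O9 and whose carbonyl oxygen is O7.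

Counted from the separated molecules: electronic energies, gas phase, geometries from B3LYP-D3(BJ)/def2-SVP throughout. The barrier of this step: 30.1 kcal/mol at M06-2X/def2-TZVP; 26.5 kcal/mol at ωB97M-V/def2-TZVP; the move, -3.6 kcal/mol. In its class 58 steps are computed alike, median move -3.8 kcal/mol; the middle eight tenths reach from -4.0 kcal/mol to -3.6 kcal/mol: this step lies at the upper edge of that span. With the median of the class added, the barrier at M06-2X/def2-TZVP met the one at ωB97M-V/def2-TZVP within 0.2 kcal/mol in eight of ten or more of the counted steps; the same sum and allowance serve for a next step computed alike. With nothing added this step's barriers at M06-2X/def2-TZVP and at ωB97M-V/def2-TZVP lie 3.6 kcal/mol apart; the sum with the median is 26.3 kcal/mol, 0.2 kcal/mol the distance left: within the allowance. None of the 58 steps counted is this step.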